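Put yourself where the forecaster stood: it could see the drawn structures and which bonds change, and it could see no energy, no length and no charge. You get the same view now. The reaction as drawn is `Cl[C:9]#[N+:8][N-:5]c1ccccc1.C[C:1](C)=[CH2:3]>>C[C:1]1(C)[C:9](Cl)=[N:8][N:5](c2ccccc2)[CH2:3]1`. The step drawn here, read from left to right, is a 1,3-dipolar cycloaddition of a nitrile imine to an alkene. Partner A is `Cl[C:9]#[N+:8][N-:5]c1ccccc1`, which bears N5, N8 and C9, and partner B is `[CH2:3]=[C:1](C)C`, which bears C1 and C3.

Read the labels with me. C9 carries the chlorine, N5 carries the phenyl ring, and N8 stands between them. On the other side, C1 carries two methyl groups and C3 is the methylene end. Two bonds form, C9-C1 and N5-C3, and C1-C3 drops to a single bond while C9-N8 drops from a triple to a double bond. The product holds a five-membered ring.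

What would you forecast from that alone? The forecaster reasoned that the chlorine on C9 would be brought up against the two methyl groups on C1. It expected that contact to stretch C9-C1 at the transition state. It expected the N5-C3 distance at the methylene end to be clearly the shorter of the two. The forecaster argued that C3 should pair best with the electrophilic C9, so joining C3 to N5 would weaken the orbital match. It reasoned that both features would raise the barrier. The forecaster pictured both forming bonds as still distant from their product lengths, and it judged the transition state to be central.

Now the calculation, one item at a time. The path runs in two stages through a single transition state, with no minimum between them. Take the carbon-carbon bond that closes at C1: the optimised structures have C9-C1 measuring 1.52 Å at the product end of the path and C9-C1 measuring 2.39 Å at the transition state. The forecast of 2.40 Å for C9-C1 turned out 0.01 Å too long, which counts as a hit. And the bond at the methylene end? Here you find N5-C3 measuring 1.46 Å at the product end of the path and N5-C3 measuring 2.49 Å at the transition state. The forecast of 2.20 Å for N5-C3 turned out 0.29 Å too short. The guess that N5-C3 would be clearly the shorter forming bond does not hold: at the transition state it is the longer.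

How far have the bonds come by the time the saddle point is reached? By bond order is meant the Wiberg bond order in the IAO basis, by charge the IAO charge, at B3LYP-D3(BJ)/def2-SVP. You read C9-C1 with a bond order of 0.20 at the transition state and N5-C3 with a bond order of 0.18. Beside them you have C1-C3 with a bond order of 1.68 and N8-N5 with a bond order of 1.41. C9-C1 stands at 21% of its change in bond order, and N5-C3 stands at 18% of its change in bond order. The two forming bonds have made 19% of their change in bond order on average. The blind forecast that the transition state would be central does not hold: the saddle point is early.

What does it cost to reach that geometry? Unless something else is named, an energy here is a free energy (harmonic, 1 M) at ωB97M-V/def2-TZVP on geometries from B3LYP-D3(BJ)/def2-SVP in the gas phase and a barrier is counted from the complex of the two partners. Start with the deformation of each partner: the electronic distortion energy of partner B at B3LYP-D3(BJ)/def2-SVP in the gas phase, 3.7 kcal/mol, is smaller than that of partner A, 8.5 kcal/mol. Next comes an electronic interaction energy of -11.1 kcal/mol between the two distorted partners at the transition state at B3LYP-D3(BJ)/def2-SVP in the gas phase. On the orbital side, the gap from the HOMO of partner A to the LUMO of partner B at B3LYP-D3(BJ)/def2-SVP, 6.6 eV, is larger than the gap from the HOMO of partner B to the LUMO of partner A at B3LYP-D3(BJ)/def2-SVP, 4.3 eV. Over the whole step you get a reaction energy of -62.7 kcal/mol between the minima at the two ends of the path, in free energy (harmonic, 1 M) at ωB97M-V/def2-TZVP//B3LYP-D3(BJ)/def2-SVP in the gas phase.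

And the climb itself? Level after level on the same structures (the saddle point and the minima on both sides, from B3LYP-D3(BJ)/def2-SVP), the barrier in free energy (harmonic, 1 M) above the complex of the two partners in the gas phase reads 9.7 kcal/mol at B3LYP-D3(BJ)/def2-SVP, 14.0 kcal/mol at M06-2X/def2-TZVP, 10.6 kcal/mol at PBE0-D3(BJ)/def2-TZVP, 14.8 kcal/mol at ωB97X-D/def2-TZVP and 13.0 kcal/mol at ωB97M-V/def2-TZVP. The blind forecast of 20.0 kcal/mol for the barrier in free energy (harmonic, 1 M) above the complex of the two partners at ωB97M-V/def2-TZVP//B3LYP-D3(BJ)/def2-SVP in the gas phase turned out 7.0 kcal/mol too high.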